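What has to happen to the isocyano group in `CN(C)C(=O)c1cccc[c:9]1[N+:3]#[C-:4]>>CN(C)C(=O)c1cccc[c:9]1[C:4]#[N:3]` for it to end up as a cyano group, and how high is the barrier?

Two bonds change: C9-C4 forms and C9-N3 breaks. Let us read the structures slowly, one side at a time. On the left, C9 is a member of a six-membered ring of carbons, and it holds N3. N3 in turn holds C4 by a triple bond, and C4 is the terminal atom of the group, joined to nothing else. As drawn, N3 has a formal plus charge and C4 a formal minus charge. The ring carbon next to C9 bears the dimethylamide group. On the right, C9 holds C4, and C4 holds N3 by a triple bond, with N3 now the terminal atom. Neither of the two has a formal charge there.

Count the atoms and you find the same set on both sides: nothing enters and nothing leaves, so this is an isomerisation. The other ring carbons, the carbonyl carbon with its oxygen, and the two methyl groups on the amide nitrogen are drawn alike on both sides, and no bond changes at them. The two atoms of the group are joined to each other by a triple bond on both sides of the arrow. What differs is which of them is attached to the ring. C9 trades its neighbour: nitrogen on the left, carbon on the right. Both changes happen at this one ring carbon, and both belong to this one step. The group ends up reversed on C9, its former terminal atom now the attached one. The question for the calculation is how high the barrier of this step stands.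

Energies are electronic, at B3LYP-D3(BJ)/def2-SVP; the barrier is counted from the minimum at the reactant end of the path; each number in a solvent rests on single points at the gas-phase geometries and is set against the gas phase; 0.5 kcal/mol or less counts as about the same. The calculation finds for this step a barrier of 42.7 kcal/mol in the gas phase. Acetonitrile lowers the barrier by 0.1 kcal/mol in the conductor-like model and lowers it by 0.8 kcal/mol in SMD: the first counts as about the same as in the gas phase. Toluene leaves the barrier unchanged to the tenth of a kcal/mol in the conductor-like model and lowers it by 0.4 kcal/mol in SMD: both count as about the same as in the gas phase. Acetonitrile and toluene leave the barrier about where the other does, 0.1 kcal/mol apart, both in the conductor-like model. The charges are IAO charges. The labelled atoms are the ring carbon C9, the nitrogen N3 and the terminal carbon C4 of the group as drawn, and at them C9-C4 forms and C9-N3 breaks. Signs aside, the labelled atoms bear about as much charge at the transition state as at the reactant end of the path. Of every 100 steps computed alike whose labelled atoms bear about as much charge, signs aside, at the transition state, acetonitrile in the conductor-like model lowers the barrier in 48, leaves it about the same in 35 and raises it in 17: this step is one of the 35 with about the same barrier; in SMD acetonitrile lowers this step's barrier.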